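What happens to the atoms in `NN[NH:5][CH2:4][NH:9][CH3:6]>>[NH:9]=[CH2:4].NN[NH:5][CH3:6]`, and how far is the barrier of this step corrected?

The ring of atoms in which the bonds change has four members at the saddle point: C4, N5, C6 and N9. Sorted by what happens to the bonds, this step stands with steps that start from one molecule, from a public data set, recomputed at one level, in which likewise a carbon-nitrogen bond forms, two carbon-nitrogen bonds break and a carbon-nitrogen single bond becomes a double bond. In the steps of one class the same bonds change and the same ones share an atom; the members have at most 10 non-hydrogen atoms.

Let us take the reactant, `NN[NH:5][CH2:4][NH:9][CH3:6]`, from one end to the other. It is a single open chain of six heavy atoms, two carbons and four nitrogens. At one end stands the methyl carbon C6, bonded to N9. N9 carries one hydrogen and is bonded to the methylene carbon C4, which carries two hydrogens. C4 is bonded to N5, which also carries one hydrogen. Beyond N5 run two unlabelled nitrogens, the outer of them an amino end.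

Now the changes, bond by bond. C6-N9 breaks and C6-N5 forms, which gives the methyl carbon a new nitrogen partner. C4-N5 breaks, and C4-N9 rises to a double bond. The one chain has become two molecules. New in `[NH:9]=[CH2:4]` is the double bond between C4 and N9. New in `NN[NH:5][CH3:6]` is the bond C6-N5, and N5 now bears the methyl group.

In this class one molecule passes through the saddle point; level, geometries and harmonic frequencies: B3LYP-D3(BJ)/def2-SVP, gas phase; both barriers count from the minimum at the reactant end of the path. The energy that vibrations keep at absolute zero, the zero-point energy, differs between starting point and saddle point: that difference is added to the electronic barrier. This step's barrier is 88.8 kcal/mol in electronic energy and 85.4 kcal/mol with zero-point energy: a correction of -3.4 kcal/mol. Counted over 156 of the class's steps, the correction has a median of -2.5 kcal/mol; the middle four fifths reach from -3.6 kcal/mol to -1.6 kcal/mol; the step told here lies inside that range. An estimate for a further step of the class: its electronic barrier with 2.5 kcal/mol taken off, give or take 1.1 kcal/mol; at least four counted steps in five bear that out. 88.8 kcal/mol less 2.5 kcal/mol leaves 86.3 kcal/mol; computed: 85.4 kcal/mol; the gap, 0.9 kcal/mol, lies inside the margin.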